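Which groups sit on or next to the reacting atoms of `C=C[C:7]([CH:3]=[CH2:6])=[O:1].C1C[CH:2]=[CH:9]O1>>C=C[C:7]1=[CH:3][CH2:6][C@H:9]2OCC[C@H:2]2[O:1]1`?

The step drawn here, read from left to right, is a hetero-Diels-Alder reaction of a heterodiene with an alkene.

Divinyl ketone, `C=C[C:7](=[O:1])[CH:3]=[CH2:6]`, has its carbonyl carbon C7 between two vinyl groups. Only one of these is labelled: C3 stands on C7, and C6 is that group's methylene end. The oxygen O1 and these three carbons make up the heterodiene, with O1 and C6 as its two ends.

And the alkene? `[CH:2]1=[CH:9]OCC1` is a five-membered ring with one oxygen atom, and its double bond is C9-C2. The ring oxygen sits directly on C9, and a ring methylene group sits on C2. Each of the two alkene carbons carries one hydrogen.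

Which bonds are new on the product side? Two bonds form. C6-C9 forms between the methylene end of the heterodiene and the alkene carbon that bears the ring oxygen. O1-C2 forms between the carbonyl oxygen and the alkene carbon that bears the ring methylene group.

Which double bonds are gone? C7-O1 drops to a single bond, C6-C3 drops to a single bond, and C9-C2 drops to a single bond. The product side has one new double bond: C3-C7 rises to a double bond.

What is the product? `C=C[C:7]1=[CH:3][CH2:6][C@H:9]2OCC[C@H:2]2[O:1]1` is a single molecule with two fused rings. The six-membered ring holds O1, C7, C3, C6, C9 and C2, and it shares C9-C2 with the five-membered ring of the former alkene. C9 and C2 are drawn as stereocentres.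

Both reaction energies are differences between the separate, relaxed molecules of the two sides, product side less reactant side; the geometries, the harmonic frequencies and the energies all come from one level, B3LYP-D3(BJ)/def2-SVP in the gas phase; in this class two molecules become one; each species counts as an ideal gas at 1 atm, 298.15 K.

In electronic energy the reaction energy is -33.0 kcal/mol, in free energy -14.6 kcal/mol: this step's correction comes to +18.4 kcal/mol.

Two molecules end as one, so free motion has turned into vibration: the entropy term alone comes to +14.9 kcal/mol; the remaining +3.5 kcal/mol of the correction comes from zero-point energy and thermal enthalpy.

Class aside, over 22,021 computed steps in which two molecules become one, none larger than 28 non-hydrogen atoms, around a median of +18.1 kcal/mol, four in five of the corrections lie from +16.1 kcal/mol to +19.7 kcal/mol; a step of an unknown class can go by this: add 18.1 kcal/mol to its electronic reaction energy, give or take 2.0 kcal/mol. That count is mostly of cycloadditions, though, and a whole class of any kind can lie outside its margin, often at about 15 kcal/mol.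

+19.1 kcal/mol is the median correction of 174 counted steps of this one class; four in five of them lie from +18.3 kcal/mol to +19.8 kcal/mol; the step told here stands inside that range.

The class's rule gives a further step's reaction energy in free energy as its electronic reaction energy plus 19.1 kcal/mol, give or take 0.8 kcal/mol, as far as that range reaches from the median; what the margin covers is the correction's spread, not the error of a reaction energy.

For this step the coarser estimate is -14.9 kcal/mol, the computed value -14.6 kcal/mol: 0.3 kcal/mol away, inside the coarser rule's margin of 2.0 kcal/mol.

Worked with the class's median, -33.0 kcal/mol plus 19.1 kcal/mol comes to -13.9 kcal/mol, 0.7 kcal/mol from the computed -14.6 kcal/mol, inside the class's margin of 0.8 kcal/mol; on this step the rule by the count of molecules is the closer of the two.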